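The forecaster thought of two substituents at once. I put the drawing in front of me: `CO[C:8]([C@@H:1](C)[CH2:3][CH:7]=[CH2:9])=[CH2:4]>>CO/[C:8](=[CH:1]\C)[CH2:4][CH2:9][CH:7]=[CH2:3]`. As drawn, from left to right, this step is a Cope rearrangement.

I read the atoms one by one. C8 carries the methoxy group through its oxygen. C8 also has a double bond to C4, a methylene end. C8 is singly bonded to C1. C1 carries a methyl group and one hydrogen. C1 is bonded to C3, and C3 is bonded to C7. C7 has a double bond to C9, the second methylene end. So the chain runs C4, C8, C1, C3, C7, C9. That is six carbons, with a double bond at each end of the chain. I commit to that reading.

Now the changes as drawn. C3-C1 breaks. C9-C4 forms, a new bond between the two methylene ends. C1-C8 rises to a double bond. C7-C3 rises to a double bond. C9-C7 drops to a single bond. C8-C4 drops to a single bond. The methoxy group stays on C8. The methyl group stays on C1.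

Now I retrace the forecaster's reasoning. The forecaster reasoned that the methoxy group on C8 would act as an oxygen donor. It reasoned that this donor would stabilise the fragment of C8, C4 and C1 at the transition state. That should pull the barrier down from that of the unsubstituted diene. The forecaster assumed that the donor would also favour a compact transition state. The forecaster argued that the methyl group on C1 would weaken the breaking bond slightly. That weakening should let C3-C1 stretch a little further at the saddle point. The forecaster concluded that the breaking bond would be marginally longer than the forming one. It also concluded that both effects would bring the barrier below the parent diene. The forecaster judged that the geometry would stay essentially symmetric in a shift of this kind. It inferred that the transition state would be central.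

I turn to the height of the step. Unless something else is named, barriers are counted from the minimum at the reactant end of the path and given in electronic energy, in the gas phase, at ωB97M-V/def2-TZVP//B3LYP-D3(BJ)/def2-SVP. The calculation gives a barrier that comes to 41.1 kcal/mol in electronic energy above the minimum at the reactant end of the path at ωB97M-V/def2-TZVP//B3LYP-D3(BJ)/def2-SVP in the gas phase. The blind forecast of 30.5 kcal/mol for the barrier in electronic energy above the minimum at the reactant end of the path at ωB97M-V/def2-TZVP//B3LYP-D3(BJ)/def2-SVP in the gas phase turned out 10.6 kcal/mol too low. Next comes a reaction energy of 4.3 kcal/mol in electronic energy between the minima at the two ends of the path at ωB97M-V/def2-TZVP//B3LYP-D3(BJ)/def2-SVP in the gas phase.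

I go to the saddle point itself. It carries a single imaginary frequency of 533i cm-1. The path has a single stage. The six reacting atoms form a ring, and its shape is a chair. I look at what moves along that mode. C9-C4 makes up 55% of the stretching of the two forming and breaking bonds in the imaginary mode. C3-C1 makes up 45% of the stretching of the two forming and breaking bonds in the imaginary mode.

The new bond comes up now. The optimised structure has a C9-C4 distance of 2.06 Å at the transition state. The forecast of 2.02 Å for C9-C4 turned out 0.04 Å too short, which counts as a hit. The path ends with a C9-C4 distance of 1.55 Å at the product end of the path.

Now the breaking bond. It starts from a C3-C1 distance of 1.55 Å at the reactant end of the path. The saddle point has a C3-C1 distance of 2.08 Å at the transition state. The forecast of 2.12 Å for C3-C1 turned out 0.04 Å too long, which counts as a hit. C9-C4 at the transition state, 2.06 Å, and C3-C1, 2.08 Å, are about the same.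

I need a measure for the bonds next. The charges are IAO charges and the bond orders are of Wiberg's kind, in the IAO basis, at B3LYP-D3(BJ)/def2-SVP. The two partial bonds show a C9-C4 bond order of 0.49 at the transition state and a C3-C1 bond order of 0.47. Around the ring I find a C7-C3 bond order of 1.44 and a C1-C8 bond order of 1.34. The remaining pair shows a C9-C7 bond order of 1.42 and a C8-C4 bond order of 1.37.

The two methylene ends come next. For the one end I have C4 with a charge of -0.41 e at the reactant end of the path and C4 with a charge of -0.32 e at the transition state. For the other I have C9 with a charge of -0.30 e at the reactant end of the path and C9 with a charge of -0.25 e at the transition state.

I put the bond orders on a scale. C9-C4 stands at 50% of its change in bond order, and C3-C1 stands at 52% of its change in bond order. The two forming and breaking bonds have made 51% of their change in bond order on average.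

One question remains: where does the saddle point sit on the path? The blind forecast that the transition state would be central holds: the transition state is central.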